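How far along its path does the saddle point of `C[c:7]1[n:1][cH:3][cH:8][n:9][n:11]1.O=C/[CH:10]=[CH:5]/C(F)(F)F>>C[C@@:7]12[N:1]=[CH:3][C@@H:8]([N:9]=[N:11]1)[C@H:5](C(F)(F)F)[C@H:10]2C=O` lie, and where does that place this step among the steps of its class?

As drawn, from left to right, this step is a Diels-Alder reaction of an azine with an alkene.

Two bonds have to be made, C7-C10 and C8-C5, and no bond breaks outright; every other change is a change of bond order between atoms that stay joined. C7-C10 is a new bond from a ring carbon of the azine to a carbon of the alkene, and C8-C5 is a new bond of the same kind.

The azine `C[c:7]1[n:1][cH:3][cH:8][n:9][n:11]1` is a six-membered ring of three nitrogens and three carbons, running C7, N1, C3, C8, N9, N11 and back to C7. Its reacting atoms, C7 and C8, have two ring atoms between them on either way round: N1 and C3 on one side, N11 and N9 on the other. C7 bears a methyl group and has N1 and N11 as ring neighbours, so it carries no hydrogen. C8 bears a hydrogen and has C3 and N9 as ring neighbours. C3 bears a hydrogen as well.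

The alkene `O=C/[CH:10]=[CH:5]/C(F)(F)F` has its carbon-carbon double bond between C10 and C5, with one hydrogen on each of these carbons. C10 bears the aldehyde group and C5 bears the trifluoromethyl group. The pairing as drawn therefore joins the methyl-bearing carbon C7 to the aldehyde-bearing carbon C10, and the hydrogen-bearing carbon C8 to the trifluoromethyl-bearing carbon C5.

On the way to the product `C[C@@:7]12[N:1]=[CH:3][C@@H:8]([N:9]=[N:11]1)[C@H:5](C(F)(F)F)[C@H:10]2C=O`, C10-C5 drops to a single bond. In the former azine ring, N11-N9 rises to a double bond and N1-C3 rises to a double bond. C7-N11 drops to a single bond, and the same goes for C7-N1, N9-C8 and C3-C8.

The product is a bicycle with C7 and C8 as its bridgeheads, and three bridges of two atoms each link them: N1 and C3, N11 and N9, C10 and C5. Each ring in this bicycle has six atoms. The methyl group stays on the bridgehead C7, with the aldehyde group on the neighbouring C10. The hydrogen stays on the bridgehead C8, with the trifluoromethyl group on the neighbouring C5.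

Counted from the complex of the two partners, the energies are electronic, at B3LYP-D3(BJ)/def2-SVP in the gas phase; how far a bond has come is measured by the share made of its change in Wiberg bond order from end to end of the path.

The step has a barrier of 23.3 kcal/mol and a reaction energy of -3.4 kcal/mol.

The saddle point in numbers: C7-C10 2.26 Å (bond order 0.31) and C8-C5 2.01 Å (bond order 0.47).

On the mean the two forming bonds have come 42% of their way at the saddle point; the 210 steps of its class computed alike show a median of 42%, eight of ten between 39% and 44%: this step lies inside that span.

Cut in two at their median reaction energy, -7.0 kcal/mol, these steps part so: the more downhill half has its saddle points at a median of 41%, the other half at 43%: in this class the bonds have come less far at the saddle points of the more downhill steps; this step is of the less downhill half.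

Three classes computed alike, in the order of their median reaction energies, each with that median and with the median of how far the bonds have come at its saddle points: a Diels-Alder reaction, 3,848 steps: -34.9 kcal/mol, 35%; a hetero-Diels-Alder reaction of a heterodiene with an alkene, 165 steps: -29.0 kcal/mol, 35%; this step's class, 210 steps: -7.0 kcal/mol, 42%.

Within 3 points of the median of this step's class: there lie eight of ten or more of its steps, and so much a next step of the class has to allow for; less far the more downhill that next step is. For steps of this kind the more reliable ωB97M-V/def2-TZVP puts the reaction energy about 6 kcal/mol lower than B3LYP-D3(BJ)/def2-SVP does, which would make it about -9 kcal/mol for this step. At ωB97M-V/def2-TZVP the median reaction energy for this step's class would be about -13 kcal/mol in place of -7.0 kcal/mol.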